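`[CH:7]#[N+:5][CH2-:1].C/[CH:4]=[CH:8]/C`

If the methyl group on C8 of the alkene is swapped for a trifluoromethyl group, what happens to the barrier and to the transition state?

Start from the structures. In `[CH:7]#[N+:5][CH2-:1].C/[CH:4]=[CH:8]/C>>C[C@@H:4]1[CH:7]=[N:5][CH2:1][C@H:8]1C` the molecule `[CH:7]#[N+:5][CH2-:1]` meets the alkene `C/[CH:4]=[CH:8]/C`, and the trifluoromethyl member takes `C/[CH:4]=[CH:8]/C(F)(F)F` in its place. Two bonds form, C7-C4 and C1-C8, while C4-C8 drops to a single bond and N5-C7 drops from a triple to a double bond. The product of the methyl member, `C[C@@H:4]1[CH:7]=[N:5][CH2:1][C@H:8]1C`, is a five-membered ring, and its counterpart is `C[C@H:4]1[CH:7]=[N:5][CH2:1][C@@H:8]1C(F)(F)F`. The varied group stands on C8, an atom that gains a new bond, and C4 carries a methyl group in both members.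

How high is each barrier? How far has each new bond come at the transition state? How evenly do the bonds change, and where does each step end?

Barriers come first. What follows is electronic energy at ωB97M-V/def2-TZVP on geometries from B3LYP-D3(BJ)/def2-SVP in the gas phase wherever nothing else is named, with each barrier counted from the separated molecules. From the methyl member to the trifluoromethyl member the barrier in electronic energy above the separated molecules at ωB97M-V/def2-TZVP//B3LYP-D3(BJ)/def2-SVP in the gas phase goes down by 6.0 kcal/mol, from 10.5 kcal/mol to 4.5 kcal/mol.

Now look inside each transition state. Bond orders are Wiberg bond orders in the IAO basis, at B3LYP-D3(BJ)/def2-SVP. The change sits on C8. The bond to ask about next is C1-C8, which ends on that carbon. How far has it come? C1-C8 has made 26% of its change in bond order at the transition state of the methyl member, and C1-C8 has made 21% of its change in bond order at the transition state of the trifluoromethyl member.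

Next comes C7-C4, at the carbon with the methyl group, and with it the mean of the two forming bonds. The two members are about the same in the mean share of their change in bond order that the two forming bonds have made and the share of its change in bond order that C7-C4 has made, all at the transition state.

Where do the two saddle points stand on the path? The transition state is early in both members. Which new bond has come further in the methyl member? At the transition state of the methyl member, C1-C8 and C7-C4 are about equally far along. How evenly do the two bonds change? The synchronicity at the transition state of the trifluoromethyl member, 0.89, is smaller than that at the transition state of the methyl member, 0.99.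

Where does each step end? The reaction energy in electronic energy between the separate, relaxed molecules of the two sides at ωB97M-V/def2-TZVP//B3LYP-D3(BJ)/def2-SVP in the gas phase for the methyl member, -74.9 kcal/mol, is higher than that for the trifluoromethyl member, -77.8 kcal/mol.

The pair of barriers can also be read a second way, and how far the effect hangs on the method is yours to judge: the barrier in electronic energy above the separated molecules at B3LYP-D3(BJ)/def2-SVP in the gas phase for the methyl member, 7.9 kcal/mol, is higher than that for the trifluoromethyl member, 1.8 kcal/mol.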